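Let us put the drawing on the board: `O(CCN1C(c2ccccc2C1=O)=O)C(c1cccn[c:5]1[Cl:8])=O.c1ccn[n-:6]1>>[n:6]1(nccc1)-[c:5]1ncccc1C(=O)OCCN1C(=O)c2ccccc2C1=O.[Cl-:8]`. In the substrate, C5 sits in a pyridine ring and carries Cl8. One ring neighbour of C5 is the ring nitrogen, and the other is the ring carbon that bears the ester group. The pyrazolide is a five-membered ring with two adjacent nitrogens. Its formal negative charge is drawn on N6. Two bonds change, both at C5: C5-N6 forms and C5-Cl8 breaks, and Cl8 leaves as chloride.

The step is an attack by an anionic nucleophile on an aromatic carbon that bears a halogen.

Before any number, let us see what a forecaster working from these structures expected. The forecaster reasoned that the ring nitrogen and the ester group should activate C5. It assumed that the anion would bind strongly to the substrate. It argued that the barrier could not be negligible, because some of that binding would have to be given up. Chloride should be a good leaving group, and any addition adduct should be shallow or absent. The forecaster pictured a single transition state with C5-N6 well formed but clearly longer than a normal single bond. It expected C5-Cl8 to be moderately stretched, with chloride departure somewhat behind nitrogen attack but coupled to it.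

Now we turn to the calculated structures. GFN2-xTB gave the Wiberg bond orders and the charges. For scale, we note C5-Cl8 of length 1.74 Å in the path's first minimum and C5-N6 measuring 1.42 Å at the path's end. The optimised saddle point has C5-N6 of length 2.08 Å and C5-Cl8 at 1.76 Å at the saddle point. Take the nitrogen side first. The forecast of 1.85 Å for C5-N6 is 0.23 Å shorter than the calculated value. For the carbon-chlorine bond, the guess of 2.05 Å for C5-Cl8 is 0.29 Å longer than the calculated value. In bond orders, the same structure has a C5-N6 bond order of 0.33 and a C5-Cl8 bond order of 0.94.

Which partner gives electrons here? The pyrazolide has given up charge at the transition state, and the substrate has taken up charge at the transition state.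

How large is the barrier, then? Numbers mean gas-phase electronic energy, measured from the partners' complex, unless noted. A neural network potential named OrbMol v2 gave both geometries and energies. For our step the computation shows a 16.2 kcal/mol barrier. The blind guess of 13.0 kcal/mol for the barrier lies 3.2 kcal/mol under the calculated value. The barrier belongs to a single initial conformer.

And where does the step finish? We write down a -28.3 kcal/mol reaction energy between the two end minima, with the products still together as one complex. The potential mimics ωB97M-V with def2-TZVPD. To agree with DFT on like steps, the energy of the saddle point was lowered by three tenths of a kcal/mol.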